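Look at the two molecules before anything else. The first is `[CH2:2]=[N+:8]=[N-:5]`: a methylene end, C2, joined to the central nitrogen N8, which bears the formal positive charge, and behind it the terminal nitrogen N5 with the formal negative charge. The second is `C[C:1]1=[CH:9]C1`, a ring of three carbons with one double bond in it. What sits on that double bond? C1 carries a methyl group, C9 carries a hydrogen, and both are tied to the same ring methylene.

Now the product, `C[C@@:1]12C[C@@H:9]1[CH2:2][N:8]=[N:5]2`. Which atoms have become neighbours? C2 is now attached to C9, and N5 is attached to C1. In labels, C2-C9 forms and N5-C1 forms. C9-C1 drops to a single bond, and C2-N8 drops to a single bond as well. The small carbon ring stays intact, and a new ring is fused to it along the bond that both share. The nitrogen end has gone to the carbon with the methyl group, the methylene end to the carbon with the hydrogen. At the transition state the reacting atoms form a ring of five atoms.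

So here is what you want to know. How high is the barrier? And when somebody quotes you one number for it, which number is that? A barrier means something only once its convention is fixed, and here barriers are counted from the separated molecules; unless something else is named they are given in electronic energy, in the gas phase, at ωB97M-V/def2-TZVP//B3LYP-D3(BJ)/def2-SVP. On that footing the saddle point stands at a barrier of 11.9 kcal/mol in electronic energy above the separated molecules at ωB97M-V/def2-TZVP//B3LYP-D3(BJ)/def2-SVP in the gas phase.

Is this the only value that the same saddle point can carry? Hold the geometries fixed and change the method: keeping the structures of the saddle point and of the minima on both sides as B3LYP-D3(BJ)/def2-SVP gave them, the barrier in electronic energy above the separated molecules in the gas phase is 8.6 kcal/mol at B3LYP-D3(BJ)/def2-SVP, 10.7 kcal/mol at B3LYP-D3(BJ)/def2-TZVP, 8.0 kcal/mol at PBE0-D3(BJ)/def2-SVP, 13.7 kcal/mol at ωB97X-D/def2-TZVP and 11.9 kcal/mol at ωB97M-V/def2-TZVP.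

Take the shifts one at a time, always against the method that supplied the geometries. With the basis set changed and the functional kept, going from B3LYP-D3(BJ)/def2-SVP to B3LYP-D3(BJ)/def2-TZVP//B3LYP-D3(BJ)/def2-SVP, in electronic energy in the gas phase, raises the barrier, counted from the separated molecules, by 2.1 kcal/mol. With the functional changed and the basis set kept, going from B3LYP-D3(BJ)/def2-SVP to PBE0-D3(BJ)/def2-SVP//B3LYP-D3(BJ)/def2-SVP, in electronic energy in the gas phase, moves the barrier, counted from the separated molecules, by 0.6 kcal/mol, which counts as about the same. With both changed, going from B3LYP-D3(BJ)/def2-SVP to ωB97X-D/def2-TZVP//B3LYP-D3(BJ)/def2-SVP, in electronic energy in the gas phase, raises the barrier, counted from the separated molecules, by 5.1 kcal/mol.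

What about the surroundings? For the first continuum, going from the gas phase to a conductor-like polarizable continuum model of toluene at B3LYP-D3(BJ)/def2-SVP, in electronic energy, moves the barrier, counted from the separated molecules, by 0.4 kcal/mol, which counts as about the same. For the second, going from the gas phase to a conductor-like polarizable continuum model of acetonitrile at B3LYP-D3(BJ)/def2-SVP, in electronic energy, moves the barrier, counted from the separated molecules, by 0.7 kcal/mol, which counts as about the same.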